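Faced with `c1cc(ccc1)-c1c(C#CCC[N:9]2CCC[C@H](C2)C(O)=O)cccc1.[CH3:6][Cl:5]>>O=C(O)[C@@H]1CCC[N@+:9](CCC#Cc2ccccc2-c2ccccc2)([CH3:6])C1.[Cl-:5]`, the forecaster pictured the lone pair of N9 reaching C6 from the side opposite Cl5.

The drawing shows a halide displacement at carbon by a tertiary amine.

What would such a step cost? The forecaster reasoned that two neutral partners would become a charge-separated ion pair. It reasoned that only the attraction between the incipient ions would pay for that separation.

How good is the nucleophile? The forecaster judged that three alkyl arms would make N9 a good, polarisable nucleophile. It reasoned that the alkyne and the biaryl would sit too far off to matter electronically.

Could the carboxylic acid group change the picture? The forecaster thought the acid proton might lean toward the departing chloride and ease the barrier. It expected the collinear arrangement to put chloride on the far side of the methyl group from N9, so the reach would be awkward. It reasoned that some of that contact would exist before the reaction as well, so the net effect of the acid group should be small.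

What figure follows for the barrier? The forecaster reasoned from a simple trialkylamine with the chloromethane toward a single value.

And the two changing bonds? The forecaster expected C6-Cl5 to be stretched beyond its normal length at the transition state. It expected N9-C6 there to be longer than the final bond.

Now the calculation. The measure is gas-phase electronic energy, from the complex of the two partners, save where noted. The geometries and energies are those of OrbMol v2, a neural network potential.

How large is the barrier? For the substrate and the chloromethane, the calculation yields a barrier that comes to 27.1 kcal/mol. The blind forecast of 24.0 kcal/mol for the barrier lies 3.1 kcal/mol under the calculated value. The barrier is that of a single initial conformer.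

Which way does charge move between the partners? GFN2-xTB provided charges and Wiberg bond orders. The substrate has given up charge at the saddle point, and the chloromethane has taken up charge at the saddle point.

How far have the two bonds come at the transition state? The optimised structure carries a bond order of 0.41 for N9-C6 in the transition state and a bond order of 0.51 for C6-Cl5.

What are the lengths? Turning to the bond to chlorine, the calculation places C6-Cl5 at 1.79 Å at the path's reactant end and C6-Cl5 at 2.33 Å at the saddle. The guess of 2.38 Å for C6-Cl5 is 0.05 Å longer than the calculated value.

The bond to nitrogen remains. Its computed values are N9-C6 at 1.50 Å at the product end of the path and N9-C6 at 1.95 Å at the saddle. The guess of 1.98 Å for N9-C6 is 0.03 Å longer than the calculated value. The potential aims to copy ωB97M-V in def2-TZVPD.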